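Here is the problem as it is set. We are given the step `N[CH:4](O)[O:6][CH:9]=O>>N[C:4](O)=[O:6].O=[CH2:9]`, in which one molecule falls into two. How high is the barrier, and where does the saddle point stand between the two sides? Unless something else is named, an energy here is an electronic energy at B3LYP-D3/TZVP in the gas phase, and a barrier is counted from the reactant as the data set optimised it on its own. The energies are the RGD1 data set's own, at B3LYP-D3/TZVP; the set assigned the saddle point to this reaction with a trained classifier and reports no path followed from it at a DFT level; bond orders and charges are ours, at B3LYP-D3(BJ)/def2-SVP on the data set's geometries.

Let us read the structures. In the reactant `N[CH:4](O)[O:6][CH:9]=O`, C4 carries an amino group, a hydroxyl group, the hydrogen H4 and the oxygen O6. O6 in turn holds the formyl carbon C9. On the product side we find `N[C:4](O)=[O:6]` and `O=[CH2:9]`. Comparing the pictures, C4-H4 breaks, C9-H4 forms and C9-O6 breaks. C4-O6 rises to a double bond. The reacting atoms are C4, H4, C9 and O6, so at the saddle point they close a ring of four atoms. The hydrogen goes from one carbon to the other, and the oxygen between them stays with C4.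

What would one say about the barrier from the drawing alone? The forecaster reasoned that the lone pairs on the nitrogen and the hydroxyl oxygen should support the growing carbonyl character at C4. It reasoned that the formyl carbon should accept a hydride readily. The forecaster thought that stretching two bonds at once in a small ring would still cost energy. For this case the calculation gives a barrier of 54.9 kcal/mol in electronic energy at B3LYP-D3/TZVP in the gas phase (above the reactant as the data set optimised it on its own). On the height of the climb: the blind forecast of 35.0 kcal/mol for the barrier in electronic energy at B3LYP-D3/TZVP in the gas phase (above the reactant as the data set optimised it on its own) came out 19.9 kcal/mol too low.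

We also want the other side of the hill. The calculation gives a reaction energy of 10.3 kcal/mol in electronic energy at B3LYP-D3/TZVP in the gas phase (between the molecules of the two sides, each as the data set optimised it on its own). For the way back it gives a 44.7 kcal/mol reverse barrier in electronic energy at B3LYP-D3/TZVP in the gas phase (above the separate products, each as the data set optimised it on its own).

Now the geometry of the ring. The forecaster expected the hydrogen to sit roughly between the two carbons. The forecaster pictured the carbon-oxygen bond to the formyl carbon as considerably stretched, and it reasoned that the departing fragment would already be pulling off. The saddle point shows C9-H4 at 1.39 Å and C4-H4 at 1.46 Å and C9-O6 at 1.59 Å at the transition state. On the breaking bond to hydrogen: the forecast of 1.35 Å for C4-H4 came out 0.11 Å too short, which counts as a hit. On the breaking bond to oxygen: the forecast of 1.90 Å for C9-O6 came out 0.31 Å too long.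

How far has each bond come? For that we need bond orders, and a word on what they mean: charges are IAO charges and bond orders are Wiberg bond orders in the IAO basis, at B3LYP-D3(BJ)/def2-SVP on the data set's geometries. In the four-membered ring we find a C9-H4 bond order of 0.44 at the transition state, a C4-H4 bond order of 0.36 and a C9-O6 bond order of 0.65. The fourth side of the ring shows a C4-O6 bond order of 1.08. Expressed as shares of the change between the two sides: C9-H4 has made 48% of its change in bond order, and C4-H4 has made 60% of its change in bond order. For the bond to oxygen, C9-O6 has made 45% of its change in bond order. Comparing the two bonds at C9: C9-H4 and C9-O6 are about equally far along at the transition state. What kind of hydrogen is this at the saddle point? The charges give H4 with a charge of 0.00 e at the transition state, between C4 with a charge of 0.54 e and C9 with a charge of 0.29 e.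

That leaves the second thing we were asked. Over the ring, on average the three forming and breaking bonds stand at 51% of their change in bond order, and the saddle point is central.

Answer: a barrier of 54.9 kcal/mol in electronic energy at B3LYP-D3/TZVP in the gas phase (above the reactant as the data set optimised it on its own); a central transition state.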